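Start with what hangs on the ring of `CO[C:7]1=[C:4](Cl)[CH2:2][N:8]=[N:9][CH2:3]1`: a chlorine on C4, a methoxy group on C7, with its oxygen bonded straight to that carbon, and nothing beyond two hydrogens on each of C2 and C3. The whole change as drawn is `CO[C:7]1=[C:4](Cl)[CH2:2][N:8]=[N:9][CH2:3]1>>CO[C:7]([C:4](Cl)=[CH2:2])=[CH2:3].[N:8]#[N:9]`. The step drawn here, read from left to right, is a retro-Diels-Alder loss of dinitrogen from a 3,6-dihydropyridazine to a diene.

The starting material is a neutral six-membered ring, built from four carbons and two nitrogens, with no formal charge anywhere. Going round it, C7 is double-bonded to C4, C4 is bonded to the methylene carbon C2, and C2 is bonded to N8. N8 is double-bonded to N9, N9 is bonded to the methylene carbon C3, and C3 closes the ring at C7. The ring therefore holds two double bonds, one between carbons and one between nitrogens, separated on each side by one methylene carbon. The nitrogens carry no hydrogen and no substituent. The two sides of the ring differ as drawn: C2 is the neighbour of the chlorine-bearing carbon, and C3 is the neighbour of the methoxy-bearing carbon.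

Two bonds break, C2-N8 and C3-N9, and N9-N8 rises to a triple bond. C2-C4 rises to a double bond, C7-C3 rises to a double bond, and C4-C7 drops to a single bond. The ring is gone, and the products are dinitrogen, `N#N`, and the open-chain diene `[CH2:2]=[C:4](Cl)[C:7](=[CH2:3])OC`, whose new double bonds end in the methylene carbons C2 and C3. The chlorine stays on C4, the methoxy group stays on C7, and no hydrogen moves.

On geometries from B3LYP-D3(BJ)/def2-SVP throughout: electronic energies in the gas phase, with barriers from the reactant at its lowest located minimum. 11.3 kcal/mol at B3LYP-D3(BJ)/def2-SVP, 13.0 kcal/mol at ωB97M-V/def2-TZVP: this step's barrier moves by +1.7 kcal/mol between the two. The 326 steps of its class computed alike show +3.3 kcal/mol in the median for that change, eight of ten between +2.5 kcal/mol and +4.4 kcal/mol: this step lies under the lower end of that span. In eight of ten or more of these steps the class's median, added to the barrier at B3LYP-D3(BJ)/def2-SVP, gave the barrier at ωB97M-V/def2-TZVP to within 1.1 kcal/mol: on a next step of the class computed alike allow for that much. Tried on this step: 14.6 kcal/mol expected, 13.0 kcal/mol found at ωB97M-V/def2-TZVP: off by 1.6 kcal/mol, outside the allowance.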